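Take the step on the board: `CC(C)[CH:7]=[O+:5][BH-:9](C)C>>CC(C)[CH2:7][O:5][B:9](C)C`. Two bonds have to change as drawn: H9-C7 forms and B9-H9 breaks. The step drawn here, read from left to right, is a hydride shift from boron to carbon in the Lewis adduct of a borane and a carbonyl compound. What is the molecule on the left? It is the adduct of dimethylborane and isobutyraldehyde, joined through O5 to B9. O5 carries a positive formal charge and B9 a negative one. Besides O5 and H9, B9 bears two methyl groups. C7 bears an isopropyl group and one hydrogen of its own, and it is drawn doubly bonded to O5. And what do you find on the right? You find a neutral molecule with no formal charges, in which O5 links C7 to B9. C7-O5 drops to a single bond. C7 now bears the former H9, its original hydrogen and the isopropyl group. B9 has three neighbours: O5 and the two methyl groups. Each reaction energy is taken between the reactant and the product, each at its lowest located minimum; electronic energies in the gas phase are used throughout; the geometries come from B3LYP-D3(BJ)/def2-SVP and stay the same at both levels. This step's reaction energy is -47.9 kcal/mol at M06-2X/def2-TZVP and -46.0 kcal/mol at ωB97M-V/def2-TZVP; that is a shift of +1.9 kcal/mol. Over 253 counted steps of this class, the same change of level shifts the reaction energy by +2.2 kcal/mol in the median, by +1.8 kcal/mol to +2.6 kcal/mol in eight of ten; this step, one of those counted, lies inside that span. Given a further step of the class, the class's rule gives that step's reaction energy at ωB97M-V/def2-TZVP as the one at M06-2X/def2-TZVP plus 2.2 kcal/mol, allowing 0.4 kcal/mol, as far as that span reaches from the median; the margin tells how well the one level can stand in for the other in this class, not how accurate either is. This step by the rule: -47.9 kcal/mol plus 2.2 kcal/mol comes to -45.7 kcal/mol; the value computed at ωB97M-V/def2-TZVP is -46.0 kcal/mol, 0.3 kcal/mol away, inside the margin.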